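`C[S@@:5](=[O:9])[CH2:2][CH2:8]C=O`

The two structures differ in one group, the one on C8: `C[S@@:5](=[O:9])[CH2:2][CH2:8]C=O` carries a formyl group there, and `COC(=O)c1ccc([CH2:8][CH2:2][S@:5](C)=[O:9])cc1` carries a 4-(methoxycarbonyl)phenyl group. The chain from C8 through C2 to S5, with the methyl group and O9 on sulfur, is the same in both. The formyl member reacts as `C[S@@:5](=[O:9])[CH2:2][CH2:8]C=O>>C[S:5][OH:9].O=C[CH:8]=[CH2:2]`. The 4-(methoxycarbonyl)phenyl member gives `[CH2:2]=[CH:8]c1ccc(C(=O)OC)cc1` beside the same `C[S:5][OH:9]`. In both, H8-O9 forms, H8-C8 breaks and C2-S5 breaks, while C8-C2 rises to a double bond and S5-O9 drops to a single bond. The varied group thus stands on a reacting atom, the carbon that gives up H8; C2 stands next to it, and S5 is bonded to C2. Two questions are open. What does this group do to the barrier? And which of the reacting bonds differ between the two transition states?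

The barrier comes first. What follows is electronic energy at ωB97M-V/def2-TZVP on geometries from B3LYP-D3(BJ)/def2-SVP in the gas phase wherever nothing else is named, with each barrier counted from the reactant at its lowest located minimum. In the calculation, going from the formyl member to the 4-(methoxycarbonyl)phenyl member raises the barrier in electronic energy above the reactant at its lowest located minimum at ωB97M-V/def2-TZVP//B3LYP-D3(BJ)/def2-SVP in the gas phase by 11.6 kcal/mol, from 22.2 kcal/mol to 33.8 kcal/mol.

Now the transition states, starting at the atom that carries the group. By bond order is meant the Wiberg bond order in the IAO basis, by charge the IAO charge, at B3LYP-D3(BJ)/def2-SVP. How long is the bond from C8 to the departing hydrogen? H8-C8 at the transition state of the formyl member, 1.46 Å, is longer than that bond at the transition state of the 4-(methoxycarbonyl)phenyl member, 1.37 Å.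

The same hydrogen is on its way to O9, a few atoms along the chain. What length does its new bond have? H8-O9 at the transition state of the formyl member, 1.19 Å, is shorter than that bond at the transition state of the 4-(methoxycarbonyl)phenyl member, 1.26 Å.

Do these two bonds keep pace within each member? H8-C8 and H8-O9 are about equally far along at the transition state of the formyl member, and H8-C8 and H8-O9 are about equally far along at the transition state of the 4-(methoxycarbonyl)phenyl member.

What of the bond between C2 and S5, which has no direct contact with the group? C2-S5 at the transition state of the 4-(methoxycarbonyl)phenyl member, 2.28 Å, is longer than that bond at the transition state of the formyl member, 2.08 Å. Within the formyl member, at the transition state of the formyl member, C2-S5 is less advanced than H8-C8, and H8-O9 is further along than C2-S5 at the transition state of the formyl member.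

Where do the two saddle points stand on their paths? The transition state is central in both members.

What charge do the atoms carry at these saddle points, beginning with the carbon that holds the group? The charge on C8 at the transition state of the 4-(methoxycarbonyl)phenyl member, -0.30 e, is more positive than that at the transition state of the formyl member, -0.38 e. At the other end of the chain, the charge on S5 at the transition state of the formyl member, 0.81 e, is more positive than that at the transition state of the 4-(methoxycarbonyl)phenyl member, 0.70 e. Across the remaining reacting atoms, the two members are about the same in the charge on H8, the charge on C2 and the charge on O9, all at the transition state.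

Where does each step end? For the separated products, the reaction energy in electronic energy between the separate, relaxed molecules of the two sides at ωB97M-V/def2-TZVP//B3LYP-D3(BJ)/def2-SVP in the gas phase for the formyl member, 17.4 kcal/mol, and that for the 4-(methoxycarbonyl)phenyl member, 18.3 kcal/mol, are about the same.

Does the C2-S5 distance at the transition state go along with the barrier here?

In this pair the lower barrier in electronic energy above the reactant at its lowest located minimum at ωB97M-V/def2-TZVP//B3LYP-D3(BJ)/def2-SVP in the gas phase goes with the shorter C2-S5 distance at the transition state.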